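Five reacting atoms make up the ring at the saddle point of `COC(=O)[N:6]=[N+:3]=[N-:2].C1CC1[CH:4]=[CH2:5]>>COC(=O)[N:6]1[N:3]=[N:2][C@H:4](C2CC2)[CH2:5]1`: N6, N3 and N2 from the azide `COC(=O)N=[N+]=[N-]`, C4 and C5 from the alkene `C=CC1CC1`. As drawn, from left to right, this step is a 1,3-dipolar cycloaddition of an azide to an alkene.

What must change inside that ring? N6 is the nitrogen bonded to the ester group, N2 is the terminal nitrogen, and N3 stands between them. C5 is the methylene end of the alkene, and C4 is the end that bears the cyclopropyl ring. Reading the drawn product `COC(=O)[N:6]1[CH2:5][C@@H:4](C2CC2)[N:2]=[N:3]1`, two bonds form: N6-C5 and N2-C4. N6-N3 drops to a single bond, and C5-C4 drops to a single bond. The ester group stays on N6 and the cyclopropyl ring stays on C4.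

Where do the structures come from? The saddle point and the minima on both sides were optimised at B3LYP-D3(BJ)/def2-SVP in gas phase, and each further level is a single point on those structures. Two questions are open. How high is the barrier at the level of the geometry? And how far does the number differ from level to level?

Unless the sentence names something else, read every energy as electronic energy at B3LYP-D3(BJ)/def2-SVP in the gas phase and every barrier as measured from the separated molecules. For the climb to the saddle point, the calculation finds a 14.5 kcal/mol barrier in electronic energy above the separated molecules at B3LYP-D3(BJ)/def2-SVP in the gas phase. For the whole step, from the two molecules to the ring of the product, it has a reaction energy that comes to -29.6 kcal/mol in electronic energy between the separate, relaxed molecules of the two sides at B3LYP-D3(BJ)/def2-SVP in the gas phase.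

Three further levels remain, taken one functional after another: B3LYP/6-31G(d), then PBE0-D3(BJ)/def2-SVP, then M06-2X/def2-TZVP.

What does B3LYP/6-31G(d) give on those geometries? The saddle point stands at a 19.0 kcal/mol barrier in electronic energy above the separated molecules at B3LYP/6-31G(d)//B3LYP-D3(BJ)/def2-SVP in the gas phase. Going from B3LYP-D3(BJ)/def2-SVP to B3LYP/6-31G(d)//B3LYP-D3(BJ)/def2-SVP, in electronic energy in the gas phase, raises the barrier, counted from the separated molecules, by 4.5 kcal/mol. The whole step comes out as a reaction energy that comes to -25.3 kcal/mol in electronic energy between the separate, relaxed molecules of the two sides at B3LYP/6-31G(d)//B3LYP-D3(BJ)/def2-SVP in the gas phase.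

What happens on passing to PBE0-D3(BJ)/def2-SVP? On those geometries the calculation yields a 14.6 kcal/mol barrier in electronic energy above the separated molecules at PBE0-D3(BJ)/def2-SVP//B3LYP-D3(BJ)/def2-SVP in the gas phase. Going from B3LYP-D3(BJ)/def2-SVP to PBE0-D3(BJ)/def2-SVP//B3LYP-D3(BJ)/def2-SVP, in electronic energy in the gas phase, moves the barrier, counted from the separated molecules, by 0.1 kcal/mol: the two values count as about the same. For the whole step, the calculation arrives at a reaction energy that comes to -37.4 kcal/mol in electronic energy between the separate, relaxed molecules of the two sides at PBE0-D3(BJ)/def2-SVP//B3LYP-D3(BJ)/def2-SVP in the gas phase.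

That leaves M06-2X/def2-TZVP. What does this level make of the same geometries? The climb comes out as a 24.2 kcal/mol barrier in electronic energy above the separated molecules at M06-2X/def2-TZVP//B3LYP-D3(BJ)/def2-SVP in the gas phase. Going from B3LYP-D3(BJ)/def2-SVP to M06-2X/def2-TZVP//B3LYP-D3(BJ)/def2-SVP, in electronic energy in the gas phase, raises the barrier, counted from the separated molecules, by 9.7 kcal/mol. The whole step stands at a reaction energy that comes to -28.7 kcal/mol in electronic energy between the separate, relaxed molecules of the two sides at M06-2X/def2-TZVP//B3LYP-D3(BJ)/def2-SVP in the gas phase.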